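`c1ccc([C:5]([CH2:4][O:1][CH:6]=[CH2:3])=[CH2:8])nc1`

Notes to self on this rearrangement. Bonds to make and break, by label: C3-C8 forms, O1-C4 breaks. That is the whole list of sigma changes. The reactant is `c1ccc([C:5]([CH2:4][O:1][CH:6]=[CH2:3])=[CH2:8])nc1` and the product is `c1ccc([C:5](=[CH2:4])[CH2:8][CH2:3][CH:6]=[O:1])nc1`.

Reading the drawn structures: O1 links the methylene C4 to the vinyl carbon C6, and C6 carries a double bond to the terminal C3. On the other side, C4 is attached to C5, which holds the pyridine ring and a double bond to the terminal methylene C8. So the chain C3, C6, O1, C4, C5, C8 has two free ends, and joining them gives the new carbon-carbon bond. The pi bonds shift around as well. C6-O1 rises to a double bond, giving the aldehyde. C4-C5 rises to a double bond, so the pyridine-bearing carbon keeps an alkene, only on its other side. C3-C6 drops to a single bond. C5-C8 drops to a single bond. At the saddle point the reacting atoms form a ring of six atoms, and its shape in the calculation is a boat.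

Questions to carry along the path. Where in the stretch of bond changes does the transition state lie? How long are the two sigma bonds there, and which of them has come further? Do the changes run in one go or in separate stages? How high is the climb? What is left to happen close to the product end?

Two conventions for later reading: by bond order is meant the Wiberg bond order in the IAO basis. Also, energies are given in electronic energy at B3LYP-D3(BJ)/def2-SVP in the gas phase, unless something else is named, and a barrier is counted from the minimum at the reactant end of the path.

On the question of stages, along the path the bonds change in one stage.

Now the top of the path, where the things to look at are the gap between the two terminal carbons and the stretch of the ether bond. As for its location, the transition state comes at 41% of the stretch of the path in which the bonds change, and judged by how far the bond changes have come, the transition state is central. In the optimised geometry, 41% into the stretch of the path in which the bonds change, the electronic energy at B3LYP-D3(BJ)/def2-SVP in the gas phase stands at 30.0 kcal/mol above the minimum at the reactant end of the path; C3-C8 is 2.38 Å long (bond order 0.32), O1-C4 is 1.94 Å long (0.42). For the comparison of the two sigma bonds, at the transition state, O1-C4 is further along than C3-C8.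

The height of the climb comes out as a barrier in electronic energy above the minimum at the reactant end of the path at B3LYP-D3(BJ)/def2-SVP in the gas phase that comes to 30.0 kcal/mol. A single-point energy on the same geometry yields a barrier in electronic energy above the minimum at the reactant end of the path at ωB97M-V/def2-TZVP//B3LYP-D3(BJ)/def2-SVP in the gas phase that comes to 34.4 kcal/mol.

The midpoints of each change are worth noting down too: O1-C4 is half changed at 37% of the stretch of the path in which the bonds change, and C3-C8 is half changed at 54% of that stretch.

Next, go to the product end and check the same two distances again, along with the energy that remains. There, 95% into the stretch of the path in which the bonds change, the electronic energy at B3LYP-D3(BJ)/def2-SVP in the gas phase stands at 1.7 kcal/mol above the minimum at the reactant end of the path; C3-C8 is 1.70 Å long (bond order 0.90), O1-C4 is 2.40 Å long (0.04).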